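Notes to self, one step. Bonds to make and break in `[OH+]=C([C:9](F)=[CH2:7])[C:6](Cl)=[CH2:5]>>OC1=[C:6](Cl)[CH2:5][CH2:7][C+:9]1F`: C7-C5 forms, joining the two methylene ends, and no bond is drawn as breaking. C7-C9 and C6-C5, both drawn double on the left, each drops to a single bond, as does the carbon-oxygen bond. The ring of `OC1=C(Cl)CC[C+]1F` has five atoms.

Now the groups. C5 and C7 are both plain methylene ends with no substituent. Chlorine sits on C6 and fluorine on C9, so each halogen is one bond away from a reacting end. C6 and C9 are both attached to the carbon bearing the oxygen. On the left the formal positive charge is drawn on that oxygen. On the right it is drawn on C9, and the carbon bearing the hydroxyl group is double-bonded to C6.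

As drawn, from left to right, this step is a Nazarov cyclisation.

Open questions for this step. How long is C7-C5 at the saddle point, and how far has it come? What has become of the two drawn double bonds by then? Does the charge on either methylene carbon move on the way there? How high is the climb, and where does the step end?

By bond order is meant the Wiberg bond order in the IAO basis, by charge the IAO charge, at B3LYP-D3(BJ)/def2-SVP.

The optimised saddle point has C7-C5 at 2.29 Å at the transition state, and the closed ring has C7-C5 at 1.54 Å at the product end of the path. In bonding terms the new link stands at a bond order of 0.37 for C7-C5 at the transition state, and C7-C5 has made 34% of its change in bond order. The two drawn double bonds stand at a bond order of 1.44 for C7-C9 and a bond order of 1.43 for C6-C5.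

On to the methylene carbons. C7 has -0.19 e on C7 at the reactant end of the path and -0.21 e on C7 at the transition state. For C5 the pair is -0.17 e on C5 at the reactant end of the path and -0.17 e on C5 at the transition state.

Where between the two ends does this saddle point lie? The transition state is early. And do the bonds change in a single run or with a pause? Along the path the bonds change in one stage.

Now the climb. The level is ωB97M-V/def2-TZVP//B3LYP-D3(BJ)/def2-SVP in the gas phase and the energies are given in electronic energy, unless something else is named; a barrier is counted from the minimum at the reactant end of the path. The barrier in electronic energy above the minimum at the reactant end of the path in the gas phase, always with the saddle point and the minima on both sides as optimised at B3LYP-D3(BJ)/def2-SVP, comes to 13.7 kcal/mol at B3LYP-D3(BJ)/def2-SVP, 14.3 kcal/mol at B3LYP/6-31G(d), 13.3 kcal/mol at B3LYP-D3(BJ)/def2-TZVP, 15.6 kcal/mol at M06-2X/6-31G(d) and 14.5 kcal/mol at ωB97M-V/def2-TZVP.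

Does a surrounding continuum alter that climb? Going from the gas phase to the SMD (solvation model based on density) continuum model of acetonitrile at B3LYP-D3(BJ)/def2-SVP, in electronic energy, lowers the barrier, counted from the reactant at its lowest located minimum, by 5.7 kcal/mol. Also, going from the gas phase to the SMD (solvation model based on density) continuum model of toluene at B3LYP-D3(BJ)/def2-SVP, in electronic energy, lowers the barrier, counted from the reactant at its lowest located minimum, by 2.7 kcal/mol.

Where does the step end, back in the gas phase? It closes with a reaction energy in electronic energy between the minima at the two ends of the path at ωB97M-V/def2-TZVP//B3LYP-D3(BJ)/def2-SVP in the gas phase that comes to -24.7 kcal/mol.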